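`F/[CH:7]=[CH:9]/[CH+]/[CH:2]=[CH:1]/c1ccccc1`

Note to self: "the barrier" of one saddle point comes as several numbers, so keep them apart. C7-C1 forms in `F/[CH:7]=[CH:9]/[CH+]/[CH:2]=[CH:1]/c1ccccc1>>F[C@H:7]1[CH+:9]C=[CH:2][C@@H:1]1c1ccccc1`. C7-C9 drops to a single bond, C2-C1 drops to a single bond, and the bond between C2 and the central carbon of the chain rises to a double bond. Fluorine is on C7 and the phenyl group is on C1. The central carbon of the open chain carries the plus charge as drawn in the reactant, and in the product that charge is drawn on C9. The product is a five-membered carbon ring. As drawn, from left to right, this step is a 4 pi electrocyclic ring closure of a pentadienyl cation.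

How high is the saddle point for this closure? Does that height stay the same once I change the kind of energy, the method or the medium? And where does the step end up in energy?

Convention for these notes: what follows is electronic energy at ωB97M-V/def2-TZVP on geometries from B3LYP-D3(BJ)/def2-SVP in the gas phase wherever nothing else is named, with each barrier counted from the reactant at its lowest located minimum. The calculation gives a barrier of 17.9 kcal/mol in electronic energy above the reactant at its lowest located minimum at ωB97M-V/def2-TZVP//B3LYP-D3(BJ)/def2-SVP in the gas phase.

Now the kinds of energy, one at a time. Zero-point energy comes in, and the step has a barrier of 17.1 kcal/mol in electronic energy with zero-point energy above the reactant at its lowest located minimum at ωB97M-V/def2-TZVP//B3LYP-D3(BJ)/def2-SVP in the gas phase. Enthalpy is next, with a barrier of 16.3 kcal/mol in enthalpy above the reactant at its lowest located minimum at ωB97M-V/def2-TZVP//B3LYP-D3(BJ)/def2-SVP in the gas phase.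

The free energy of activation is the free-energy difference between the saddle point and the reactant, the quantity that enters the rate expression of transition-state theory.

The harmonic treatment yields a barrier of 18.3 kcal/mol in free energy (harmonic, 1 atm) above the reactant at its lowest located minimum at ωB97M-V/def2-TZVP//B3LYP-D3(BJ)/def2-SVP in the gas phase. Changing the standard state, I note a barrier of 18.3 kcal/mol in free energy (harmonic, 1 M) above the reactant at its lowest located minimum at ωB97M-V/def2-TZVP//B3LYP-D3(BJ)/def2-SVP in the gas phase. The treatment of the low modes then brings a barrier of 18.1 kcal/mol in free energy (low modes after Grimme, 1 atm) above the reactant at its lowest located minimum at ωB97M-V/def2-TZVP//B3LYP-D3(BJ)/def2-SVP in the gas phase. With that treatment and the other standard state, the entry is a barrier of 18.1 kcal/mol in free energy (low modes after Grimme, 1 M) above the reactant at its lowest located minimum at ωB97M-V/def2-TZVP//B3LYP-D3(BJ)/def2-SVP in the gas phase.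

Next, the same geometries under other functionals and basis sets. Keeping the structures of the saddle point and of the minima on both sides as B3LYP-D3(BJ)/def2-SVP gave them, the barrier in electronic energy above the reactant at its lowest located minimum in the gas phase is 24.6 kcal/mol at B3LYP-D3(BJ)/def2-SVP, 25.2 kcal/mol at B3LYP-D3(BJ)/def2-TZVP, 20.4 kcal/mol at M06-2X/def2-TZVP and 17.9 kcal/mol at ωB97M-V/def2-TZVP. One shift to write down: in electronic energy in the gas phase, the change from B3LYP-D3(BJ)/def2-SVP to B3LYP-D3(BJ)/def2-TZVP//B3LYP-D3(BJ)/def2-SVP moves the barrier, counted from the reactant at its lowest located minimum, by 0.6 kcal/mol, which counts as about the same. The other one: in electronic energy in the gas phase, the change from B3LYP-D3(BJ)/def2-SVP to M06-2X/def2-TZVP//B3LYP-D3(BJ)/def2-SVP lowers the barrier, counted from the reactant at its lowest located minimum, by 4.2 kcal/mol.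

Remaining knob: the medium, with two solvents and two continuum models each. Going from the gas phase to a conductor-like polarizable continuum model of acetonitrile at B3LYP-D3(BJ)/def2-SVP, in electronic energy, lowers the barrier, counted from the reactant at its lowest located minimum, by 4.2 kcal/mol. With the second model for that solvent, going from the gas phase to the SMD (solvation model based on density) continuum model of acetonitrile at B3LYP-D3(BJ)/def2-SVP, in electronic energy, lowers the barrier, counted from the reactant at its lowest located minimum, by 5.5 kcal/mol. Moving to the other solvent, going from the gas phase to a conductor-like polarizable continuum model of toluene at B3LYP-D3(BJ)/def2-SVP, in electronic energy, lowers the barrier, counted from the reactant at its lowest located minimum, by 2.3 kcal/mol. And with its second model, going from the gas phase to the SMD (solvation model based on density) continuum model of toluene at B3LYP-D3(BJ)/def2-SVP, in electronic energy, lowers the barrier, counted from the reactant at its lowest located minimum, by 2.9 kcal/mol.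

Now the far end of the path. The closure has a reaction energy of 11.9 kcal/mol in electronic energy between the minima at the two ends of the path at B3LYP-D3(BJ)/def2-SVP in the gas phase. The closure has a reaction energy of 3.1 kcal/mol in electronic energy between the minima at the two ends of the path at ωB97M-V/def2-TZVP//B3LYP-D3(BJ)/def2-SVP in the gas phase.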